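Take only what the drawing commits us to: `O=[N+]([O-])c1cccc(C[C:8]#[CH:2])c1.C[B:9](Cl)[Cl:5]>>C[B:9](Cl)/[CH:2]=[C:8](/Cc1cccc([N+](=O)[O-])c1)[Cl:5]`. On the left, C2 is the end carbon of the alkyne and bears one hydrogen. C8, the other alkyne carbon, bears a methylene group, and that methylene links it to a benzene ring with a nitro group in the meta position. B9 bears a methyl group and two chlorines, one of which is Cl5. On the right, B9 is bonded to C2 and Cl5 is bonded to C8. The methyl group and the other chlorine stay on B9. So C2-B9 forms, C8-Cl5 forms and B9-Cl5 breaks, while C2-C8 is drawn triple on the left and double on the right.

As drawn, from left to right, this step is a haloboration of an alkyne, boron and the halogen adding to one side over four centres.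

A drawing carries no energy, and a sceptic wants to know what has to be pinned down before trusting any single figure. How high is the saddle point between the two ends? From which starting point is that height counted? Does the height stay the same when the method changes while the geometries stay fixed? And where does the step end?

Each answer needs its terms stated. Unless the sentence names something else, read every energy as electronic energy at ωB97M-V/def2-TZVP on geometries from B3LYP-D3(BJ)/def2-SVP in the gas phase and every barrier as measured from the separated molecules. On those terms the step has a barrier of 13.8 kcal/mol at ωB97M-V/def2-TZVP//B3LYP-D3(BJ)/def2-SVP in the gas phase, in electronic energy, above the separated molecules.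

What changes if the count begins elsewhere? The separated molecules are one start. The minimum at the reactant end of the path, the complex of the two partners, is another. The same saddle point, approached from there, carries a barrier of 19.0 kcal/mol at ωB97M-V/def2-TZVP//B3LYP-D3(BJ)/def2-SVP in the gas phase, in electronic energy, above the complex of the two partners.

Now put the same question to the method that supplied the geometries: how far apart do the two starting points lie? Counted from the complex of the two partners the barrier in electronic energy at B3LYP-D3(BJ)/def2-SVP in the gas phase is 7.4 kcal/mol higher than counted from the separated molecules. Keep basis-set superposition in mind: with a double-zeta basis, partners that sit close use each other's basis functions, so the complex and the saddle point both come out a few kcal/mol too low relative to the separated molecules.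

Next the method itself comes under question. Keep the saddle point and the minima fixed and change the energy method: what does each give? The barrier in electronic energy above the separated molecules in the gas phase, always with the saddle point and the minima on both sides as optimised at B3LYP-D3(BJ)/def2-SVP, comes to 9.3 kcal/mol at B3LYP-D3(BJ)/def2-SVP, 15.3 kcal/mol at M06-2X/6-311+G(d,p), 15.9 kcal/mol at ωB97X-D/def2-TZVP and 13.8 kcal/mol at ωB97M-V/def2-TZVP.

How large is each shift against the method that supplied the geometries? With B3LYP-D3(BJ)/def2-SVP as the reference, M06-2X/6-311+G(d,p)//B3LYP-D3(BJ)/def2-SVP gives a barrier, counted from the separated molecules, that is 6.0 kcal/mol higher, in electronic energy in the gas phase. Next, with B3LYP-D3(BJ)/def2-SVP as the reference, ωB97X-D/def2-TZVP//B3LYP-D3(BJ)/def2-SVP gives a barrier, counted from the separated molecules, that is 6.6 kcal/mol higher, in electronic energy in the gas phase.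

One last question remains: where does the step lead? The path shows a -14.3 kcal/mol reaction energy at B3LYP-D3(BJ)/def2-SVP in the gas phase, in electronic energy, between the minima at the two ends of the path. The calculation finds a -12.6 kcal/mol reaction energy at ωB97M-V/def2-TZVP//B3LYP-D3(BJ)/def2-SVP in the gas phase, in electronic energy, between the minima at the two ends of the path.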